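Bonds first, and I take the step as drawn: `[RhH:3]<-1(<-[C-]#[O+])(<-[CH2:1]=[CH:5]1[C@@]1(C)[C@@H](O1)C[C@@H]1[C@]2(CCC[C@](C)(C(O)=O)[C@@H]2CCC1=C)C)(<-[P:2](C)(C)C)<-[C-]#[O+]>>[Rh:3]([C@H:5]([CH3:1])[C@]1([C@H](C[C@H]2C(CC[C@@H]3[C@]2(C)CCC[C@@]3(C(O)=O)C)=C)O1)C)(<-[C-]#[O+])(<-[C-]#[O+])<-[P:2](C)(C)C`. By the drawing, C1-H3 forms, and Rh3-H3 and Rh3-C1 break. As drawn, the step is an insertion of an alkene into a rhodium-hydrogen bond that gives the branched alkyl. Now I read the metal. Rh3 carries H3 directly and holds the terminal alkene C1-C5 side-on. The ligands on Rh3 at the start include trimethylphosphine and two carbon monoxide ligands. C5 bonds to a carbon of an epoxide, a three-membered ring with one oxygen, and that carbon also bears a methyl group. Past the epoxide, a methylene link leads to two fused six-membered rings, which carry an exocyclic methylene and a carboxylic acid. Those bonds stay intact through the step. Only H3 travels, from Rh3 to C1, and C5 stays on the metal. A neural network potential named OrbMol v2 gave the energies and geometries. The drawing leaves me some questions. Does the alkene sit ready for H3, or does it have to turn first? How far has H3 left Rh3 by the saddle point? Does C1 keep its hold on Rh3 there? When does the carbon-carbon bond stretch? How tall is the climb, and how far down is the end? I take the shape first. At the start the alkene lies across the line from Rh3 to H3, so its turn is part of the climb. Rh3-H3 is 1.56 Å at the start and 1.62 Å at the transition state. Rh3-P2 is 2.36 Å at the start and 2.29 Å in the transition structure. Four atoms now work together: Rh3, H3, C1 and C5. Rh3-C1 comes to 2.28 Å at the saddle. Rh3-C5 measures 2.20 Å in the transition structure. The angle C5-Rh3-H3 measures 79° in the transition structure, and the angle Rh3-H3-C1 measures 90° in the transition state. C5-C1 reads 1.42 Å in the transition state, against 1.40 Å at the start and 1.54 Å at the end. C1-H3 runs from 1.59 Å at the saddle point to 1.09 Å at the end. At the end C1 is a methyl group on C5, and C5 sits on Rh3 by a single bond. OrbMol v2 approximates ωB97M-V/def2-TZVPD, and a small network trained at this level on similar steps corrected the electronic energies. I turn to the energies. Barriers start from the starting form, in gas-phase electronic energy. The climb to the saddle point takes a 12.2 kcal/mol barrier. The barrier belongs to one starting conformer. The step ends 9.8 kcal/mol below its start. The end then faces a barrier of 22.0 kcal/mol for the way back. Two notes finish my reading. Forms with the ligands rearranged were not computed. Zero-point energy is not part of the electronic energies, and a hydrogen moves in this step.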